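Which bonds have to be made and broken in the step `[CH:3]#[N+:9][CH2-:1].CC(=O)N(C)[C:2](C)=[CH2:4]>>CC(=O)N(C)[C@@:2]1(C)[CH2:1][N:9]=[CH:3][CH2:4]1`?

The step drawn here, read from left to right, is a 1,3-dipolar cycloaddition of a nitrile ylide to an alkene.

Two bonds have to be made: C3-C4 and C1-C2. No bond is drawn as breaking. Take the ylide: C3 carries one hydrogen and a triple bond to N9, which bears a positive formal charge, and N9 is bonded in turn to C1, a methylene end with a negative formal charge. The alkene has a terminal methylene carbon, C4, double-bonded to C2. C2 carries a methyl group and the nitrogen of an amide; that nitrogen also bears a methyl group and an acetyl group. C4-C2 drops to a single bond, and the link between C3 and N9 becomes a double bond. The product is a five-membered ring of C2, C1, N9, C3 and C4, uncharged as drawn, and C2 is drawn as a stereocentre with four different neighbours.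

All barriers rest on electronic energies from B3LYP-D3(BJ)/def2-SVP; the geometries are those optimised in the gas phase, and a solvent model enters by single-point energies on them; the zero of every barrier is the separated molecules. For this step the calculation gives a barrier of 7.8 kcal/mol in the gas phase and of 11.2 kcal/mol in a conductor-like polarizable continuum model of acetonitrile: the change of medium shifts the barrier by +3.4 kcal/mol. Across the 166 steps counted in this class, the median of the shifts is +1.8 kcal/mol, and +0.8 kcal/mol to +2.7 kcal/mol is the span of eight in ten; this step belongs to those counted and lies above that span. With a further step of the class in view, the estimate of the barrier in the conductor-like model of acetonitrile is the value in the gas phase plus 1.8 kcal/mol; that estimate has a margin of 1.0 kcal/mol, the farthest that the span runs from its median; no error of a continuum model is in that margin, only the spread of the shift; at 1.0 kcal/mol the margin is over half of the median's 1.8 kcal/mol: the rule says which way the barrier shifts rather than how far. Taking this step as the case, 7.8 kcal/mol plus 1.8 kcal/mol is 9.6 kcal/mol; the calculation in the conductor-like model of acetonitrile gives 11.2 kcal/mol, a distance of 1.6 kcal/mol, outside the margin; without the 1.8 kcal/mol of the rule the gap is 3.4 kcal/mol.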